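The bonds to be made and broken can be read from the labels of the reaction `COC[NH2+:8][BH3-:1].C/[CH:2]=[N:6]/C>>COC[NH:8][BH2:1].C[CH2:2][NH:6]C`: H8-N6 and H1-C2 form, while H8-N8 and B1-H1 break. The step drawn here, read from left to right, is a transfer of two hydrogens from an amine borane to an imine. Both hydrogens start on `COC[NH2+:8][BH3-:1]`, whose central bond joins boron B1 to nitrogen N8. B1 carries three hydrogens, H1 among them, and a formal negative charge. N8 carries two hydrogens, H8 among them, and a formal positive charge. Its remaining substituent is a methoxymethyl group, attached through the methylene carbon, and the oxygen of that group bears a methyl group. The two hydrogens that move therefore sit on neighbouring atoms, one on boron and one on nitrogen. The partner is `C/[CH:2]=[N:6]/C`, with a double bond between C2 and N6. C2 carries a methyl group and one hydrogen; N6 carries a methyl group and no hydrogen.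

In the step, H1 moves from B1 to C2, the carbon end of the double bond, and H8 moves from N8 to N6, the nitrogen end. The amine borane gives up two hydrogens and the imine takes up two. C2-N6 drops to a single bond in the same step. One product is `COC[NH:8][BH2:1]`: B1 still carries two hydrogens, N8 still carries one hydrogen and the methoxymethyl group, the two atoms remain bonded to each other, and neither bears a formal charge as drawn. The other product is `C[CH2:2][NH:6]C`, a secondary amine. Its C2 carries two hydrogens, the former H1 among them, along with the methyl group and N6. Its N6 carries the former H8, the methyl group and C2, which makes the groups on this nitrogen one methyl and one ethyl. The methoxymethyl group and both methyl groups of the imine pass through the step unchanged as drawn.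

A bond's progress is the share made of its change in Wiberg bond order from end to end of the path; the energies, electronic, in the gas phase, at B3LYP-D3(BJ)/def2-SVP, count from the complex of the two partners. The step has a barrier of 17.6 kcal/mol and a reaction energy of -19.9 kcal/mol. The saddle point in numbers: H8-N6 1.30 Å (bond order 0.44), H1-C2 1.63 Å (bond order 0.26), H8-N8 1.28 Å (bond order 0.46) and B1-H1 1.33 Å (bond order 0.67). On the mean the four forming and breaking bonds have come 36% of their way at the saddle point; the 82 steps of its class computed alike show a median of 38%, eight of ten between 35% and 40%: this step lies at the lower edge of that span, within a point of its end. These steps split at their median reaction energy, -20.6 kcal/mol: the more downhill half has its saddle points at a median of 38%, the other half at 38%: within a point of each other: in this class the two halves do not part; this step is of the less downhill half. The 167 classes computed alike, cut in three by their median reaction energies: in the most downhill third (-107.9 kcal/mol to -35.0 kcal/mol) the classes' saddle points lie at a median of 26%, in the middle third at 39%, in the third at the uphill end (-7.8 kcal/mol to +38.4 kcal/mol) at 51%; this step's class, at -20.6 kcal/mol, is of the middle third; for related steps textbooks know this direction, the more downhill the earlier the saddle point, as the Hammond postulate. On a next step of this step's class allow for 3 points to either side of the class's median: eight of ten or more of its steps lie within that.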